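The reaction as drawn is `N[C:8](O)([CH:6]=O)[CH3:5]>>N[C:8](O)=[CH2:5].O=[CH2:6]`; an amino group and a hydroxyl group sit on C8, and C8 also carries the formyl carbon C6 and the methyl carbon C5. In this step a carbon-hydrogen bond forms, a carbon-carbon bond breaks, a carbon-hydrogen bond breaks and a carbon-carbon single bond becomes a double bond; the steps of its class, steps that start from one molecule, taken from two public data sets and computed anew, all share this pattern of bonds between the same elements. The class takes in which changing bonds share an atom and leaves out all else in a structure; in size the members go up to 10 non-hydrogen atoms. The reactant is a single open-chain molecule, a three-carbon aldehyde whose middle carbon C8 has four non-hydrogen neighbours: the nitrogen of the amino group, the oxygen of the hydroxyl group, C5 and C6. C8 bears no hydrogen. C6 is the aldehyde carbon, with its double bond to oxygen and one hydrogen of its own. C5 is a methyl carbon with three hydrogens, and H5 is one of these. In this step H5 is the one atom that changes partner: C5-H5 breaks and C6-H5 forms. C8-C6 breaks, and the one molecule becomes two, while C8-C5 rises to a double bond. At the saddle point the reacting atoms C5, H5, C6 and C8 form a ring of four atoms. The products are formaldehyde, `[CH2:6]=O`, in which C6 now bears two hydrogens, the former H5 among them, and the alkene `[CH2:5]=[C:8](N)O`, whose carbon C8 bears the amino and hydroxyl groups and whose methylene end C5 bears two hydrogens. The two barriers told here count from the minimum at the reactant end of the path; in this class one molecule passes through the saddle point; all at B3LYP-D3(BJ)/def2-SVP, geometries and harmonic frequencies too, as an ideal gas at 298.15 K and 1 atm. The Gibbs free energy of activation is the electronic barrier plus the changes in zero-point energy and thermal enthalpy, plus the entropy term, which is minus the temperature times the change in entropy. For this step the calculation gives 73.7 kcal/mol in electronic energy and 71.8 kcal/mol in free energy: its correction is -1.9 kcal/mol. 270 of this class's steps give a median correction of -3.1 kcal/mol; their middle four fifths span -6.1 kcal/mol to -2.0 kcal/mol; the step told here lies over that range. An estimate for a further step of the class: its electronic barrier with 3.1 kcal/mol taken off, give or take 3.0 kcal/mol; at least four counted steps in five bear that out. The rule's answer for this step is 70.6 kcal/mol, the calculated barrier 71.8 kcal/mol; they part by 1.2 kcal/mol: inside the margin; the margin is the greater distance from the median to an end of the range, so a step past the end nearer the median may still fall inside it.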